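Question: for the rearrangement `C=[C:8]=[C:3]([C-:4]=[NH2+:2])[C:7](=C)N>>C=[C:8]=[C:3]=[C:4]([C:7](=C)N)[NH2:2]`, follow the migrating group along the path and state where the transition state lies, how the two migration bonds stand there, and how high the barrier is.

Answer. Begin at the reactant end, with every bond still as drawn in `C=[C:8]=[C:3]([C-:4]=[NH2+:2])[C:7](=C)N`. C3 is the hub of this molecule. It holds a double bond to C8, which continues into a terminal methylene end, so a cumulated pair of double bonds runs through C8. C3 also carries two single-bonded neighbours. One is C4, drawn with a formal negative charge and doubly bonded to N2, which bears the formal positive charge and two hydrogens. The other is C7, the carbon of an aminovinyl group, with its own methylene end and its own amino group.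

The product is `C=[C:8]=[C:3]=[C:4]([C:7](=C)N)[NH2:2]`. Here C7 and its whole aminovinyl group sit on C4. The C4-C7 bond forms and the C7-C3 bond breaks, so the group moves from one carbon to the neighbouring one. The bond C4-N2 drops to a single bond, and the formal charges are gone. The bond C4-C3 rises to a double bond, which lengthens the cumulated chain by one carbon. The atoms C3, C4 and C7 are the three that take part in the shift, so the transition state contains a ring of three atoms.

Three things are open. Where along the path does the transition state lie? How do the forming and the breaking bond to C7 stand there? How high is the climb?

Two conventions are needed to read what comes next. For the bonds, bond orders are Wiberg bond orders in the IAO basis. For the energies, energies are given in electronic energy at B3LYP-D3(BJ)/def2-SVP in the gas phase, unless something else is named, and a barrier is counted from the minimum at the reactant end of the path.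

As to the course of the shift, the path runs in one stage. The place to look at is the top of the profile, where C7 is held by both carbons of the small ring; the calculation gives that at 45% of the stretch of the path in which the bonds change the electronic energy at B3LYP-D3(BJ)/def2-SVP in the gas phase is 34.9 kcal/mol above the minimum at the reactant end of the path, with C4-C7 at 1.72 Å (bond order 0.57), C7-C3 at 1.68 Å (0.60). For the location of the saddle point, judged by how far the bond changes have come, the transition state is central. On the two bonds to C7 the calculation finds that at the transition state, C7-C3 is less advanced than C4-C7. The midpoints of the two changes can be given as well: C4-C7 reaches half of its change at 43% of the stretch of the path in which the bonds change, and C7-C3 reaches half of its change at 52% of that stretch.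

The height of this saddle point answers the third question. The calculation gives a 34.9 kcal/mol barrier in electronic energy above the minimum at the reactant end of the path at B3LYP-D3(BJ)/def2-SVP in the gas phase. With the second functional on the same geometries it gives a 40.3 kcal/mol barrier in electronic energy above the minimum at the reactant end of the path at ωB97M-V/def2-TZVP//B3LYP-D3(BJ)/def2-SVP in the gas phase.

What remains is the product side of the path. The thing to watch there is how C7 stands toward its new partner C4 and toward its old partner C3, and what energy the molecule has at that stage. According to the calculation, at 74% of the stretch of the path in which the bonds change the electronic energy at B3LYP-D3(BJ)/def2-SVP in the gas phase is 15.9 kcal/mol above the minimum at the reactant end of the path, with C4-C7 at 1.55 Å (bond order 0.88), C7-C3 at 2.02 Å (0.15).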